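Bonds to account for in `CCOC(=O)c1ccc[c:1]([C:6](=O)[N:9]=[N+:7]=[N-:5])c1>>CCOC(=O)c1ccc[c:1]([N:9]=[C:6]=O)c1.[N:7]#[N:5]`: C1-N9 has to form, and C1-C6 and N9-N7 have to break. Two further bonds change order as drawn: C6-N9 rises to a double bond and N7-N5 rises to a triple bond.

Start with the left side, the acyl azide `CCOC(=O)c1ccc[c:1]([C:6](=O)[N:9]=[N+:7]=[N-:5])c1`. C1 is a carbon of a six-membered benzene ring, and the ethyl ester group stands meta to it. C6 is the carbonyl carbon on C1. It holds its oxygen by a double bond and holds the azide chain through N9. The chain runs N9, N7, N5, with N9-N7 and N7-N5 both drawn double, a formal plus on N7 and a formal minus on N5.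

Now the right side. The isocyanate `CCOC(=O)c1ccc[c:1]([N:9]=[C:6]=O)c1` has N9 on the ring at C1, and C6 stands between N9 and the oxygen, double-bonded to both. The rest of the chain, N7 and N5, leaves as dinitrogen, `N#N`. Neither product carries a formal charge as drawn. One molecule goes in and two come out, and every atom on the right comes from the left.

Reading across the arrow, C1 trades C6 for N9 as its partner, and the ring itself stays as drawn. N9 is the busy atom: it takes on C1, parts with N7 and ends up double-bonded to C6. How high is the saddle point of this step?

Energies are electronic, at B3LYP-D3(BJ)/def2-SVP; the barrier is counted from the minimum at the reactant end of the path; each number in a solvent rests on single points at the gas-phase geometries and is set against the gas phase; 0.5 kcal/mol or less counts as about the same.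

For this saddle point the calculation finds a barrier of 41.0 kcal/mol in the gas phase.

C6 keeps its oxygen on both sides of the arrow.

In the conductor-like model acetonitrile lowers the barrier by 2.2 kcal/mol and toluene lowers it by 1.2 kcal/mol.

The changing bonds all sit between C1 and N5.

In SMD acetonitrile lowers the barrier by 1.7 kcal/mol and toluene lowers it by 0.6 kcal/mol.

The two continuum models part most for toluene: SMD gives a barrier 0.6 kcal/mol higher than the conductor-like model.

Charges are IAO charges.

The labelled atoms are the ring carbon C1, the carbonyl carbon C6 and the azide nitrogens N9, N7 and N5: C1-N9 forms, C1-C6 and N9-N7 break, C6-N9 rises to a double bond and N7-N5 rises to a triple bond.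

The labelled atoms bear 0.41 e less charge, whatever its sign, at the transition state than at the reactant end of the path.

In every 100 steps computed alike whose labelled atoms bear over 0.10 e less charge, signs aside, at the transition state, acetonitrile in the conductor-like model lowers the barrier in 31, raises it in 34 and leaves it about the same in 35: this step belongs to the 31 with the lower barrier; in SMD acetonitrile lowers this step's barrier. With the geometries unchanged, a better level, ωB97M-V/def2-TZVP, gives this step a gas-phase barrier of 31.9 kcal/mol.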